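Let us start with what the forecaster could see: the structures, the bonds that change, the level and the medium. No number from the calculation was in view. So we put the same drawing on the board: `CCC(=O)[C:5]1=[C:6](C)[CH2:8][S@@:2](=O)[O:7][CH2:1]1>>CCC(=O)[C:5]([C:6](C)=[CH2:8])=[CH2:1].O=[S:2]=[O:7]`.

The step drawn here, read from left to right, is a retro-hetero-Diels-Alder loss of sulfur dioxide from a sultine to a diene.

Let us read the left side slowly. The ring holds six atoms: C1, C5, C6, C8, S2 and O7. C5 and C6 share the ring's double bond. C5 carries the acyl group, C6 carries a methyl group, and S2 carries a second oxygen outside the ring. On the right we find a four-carbon chain with two double bonds, and beside it sulfur dioxide. The drawing tells us that C8-S2 and C1-O7 break, so two bonds go. C8-C6 rises to a double bond, C5-C1 rises to a double bond, O7-S2 rises to a double bond, and C6-C5 drops to a single bond.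

Now we follow the forecaster, who had only this to go on. The forecaster reasoned that a ring of this kind should revert easily. It expected the acyl group on C5 to conjugate with the new double bond at C5-C1 and to stabilise the transition state somewhat. It thought the methyl group on C6 would help the new double bond at C8-C6. The forecaster concluded that both groups should lower the barrier slightly.

The two breaking bonds were expected to differ. The forecaster reasoned that the carbon-sulfur bond would be long and weak from the outset, and it expected that bond to stretch the more of the two. It thought the carbon-oxygen bond would be held tighter and would trail behind. Both bonds should stretch well past their starting values, and the diene shape should be largely in place. The forecaster concluded that the transition state would lie late.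

Now we turn to the calculation, and one convention has to go on the board: unless the sentence names something else, read every energy as electronic energy at ωB97M-V/def2-TZVP on geometries from B3LYP-D3(BJ)/def2-SVP in the gas phase and every barrier as measured from the reactant at its lowest located minimum.

How high is the climb? The calculation gives a 21.2 kcal/mol barrier above the reactant at its lowest located minimum, in electronic energy at ωB97M-V/def2-TZVP//B3LYP-D3(BJ)/def2-SVP in the gas phase.

The blind forecast of 24.0 kcal/mol for the barrier in electronic energy above the reactant at its lowest located minimum at ωB97M-V/def2-TZVP//B3LYP-D3(BJ)/def2-SVP in the gas phase proved 2.8 kcal/mol too high.

For the whole step we write down a reaction energy of 9.8 kcal/mol between the separate, relaxed molecules of the two sides, in electronic energy at ωB97M-V/def2-TZVP//B3LYP-D3(BJ)/def2-SVP in the gas phase.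

Next come the geometries, and we take the carbon-sulfur bond now. The path opens with C8-S2 measuring 1.89 Å at the reactant end of the path and arrives at C8-S2 measuring 2.28 Å at the transition state.

The forecast of 2.45 Å for C8-S2 proved 0.17 Å too long.

We cross to the other side of the ring, where the path opens with C1-O7 measuring 1.45 Å at the reactant end of the path and arrives at C1-O7 measuring 1.95 Å at the transition state.

The forecast of 2.10 Å for C1-O7 proved 0.15 Å too long, which counts as a hit. The guess that C8-S2 would stretch the more of the two does not hold: C1-O7 lengthens more on the way to the transition state.

A second yardstick comes next, and it needs its own convention on the board: charges are IAO charges and bond orders are Wiberg bond orders in the IAO basis, at B3LYP-D3(BJ)/def2-SVP.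

We look at the two breaking bonds again. The bond order of C8-S2 at the transition state, 0.41, and that of C1-O7, 0.41, are about the same.

Along the carbon chain the optimised structure has a C8-C6 bond order of 1.37 at the transition state, a C5-C1 bond order of 1.40 and a C6-C5 bond order of 1.34. Between the ring oxygen and sulfur we write an O7-S2 bond order of 1.10.

What about the charges on the atoms that part company? On the ring oxygen we read -0.57 e on O7 at the reactant end of the path and then -0.68 e on O7 at the transition state. The sulfur has 1.25 e on S2 at the reactant end of the path and then 1.26 e on S2 at the transition state.

Now for the question of where on the path this structure stands. Along the path C1-O7 and C8-S2 change together, and the path has a single stage. C8-S2 stands at 53% of its change in bond order at the transition state, and C1-O7 stands at 55% of its change in bond order. The calculation adds a synchronicity of 0.97 at the transition state. On average the two breaking bonds stand at 54% of their change in bond order at the transition state.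

The blind forecast that the transition state would be late does not hold: this is a central transition state.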